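In the reactant `CC(C)C[C@@H:1]([C:9]#[CH:4])[O:5][CH:2]=[CH2:6]`, C1 is a carbon centre that bears three groups besides its hydrogen: an isobutyl chain, the ethynyl group made of C9 and C4, and the ether oxygen O5. On the other side of O5 stands a vinyl group, with C2 bonded to the oxygen and C6 as the terminal methylene carbon. C4 is the terminal carbon of the alkyne and carries one hydrogen. The product `CC(C)C[CH:1]=[C:9]=[CH:4][CH2:6][CH:2]=[O:5]` is an aldehyde whose chain contains an allene. Comparing the two drawings gives the changes. C6-C4 forms and O5-C1 breaks. C2-O5 rises to a double bond and becomes the carbonyl group, and C1-C9 rises to a double bond as one part of the allene. C6-C2 drops to a single bond. The triple bond C9-C4 is drawn as a double bond in the product. The six atoms C1, C9, C4, C6, C2 and O5 form a ring of six atoms at the transition state.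

From these structures the forecaster reasoned that the shift of bonds around such a ring would need no intermediate and would run in one stage. The forecaster argued that the alkyl group on C1 should stabilise the character developing at that carbon as the oxygen leaves. It thought that the terminal alkyne carbon would have to bend toward the allene shape, and that this would delay the new carbon-carbon contact. The cleavage was therefore expected to change before the bond formation. For the height of the barrier, the forecaster assumed that bending the alkyne would add a cost, and it reasoned that the alkyl group would give some of it back. The forecaster judged that the transition state should be central.

The path can now be followed from the reactant end, with two conventions fixed beforehand: bond orders are Wiberg bond orders in the IAO basis, and barriers are counted from the minimum at the reactant end of the path; unless something else is named they are given in electronic energy, in the gas phase, at B3LYP-D3(BJ)/def2-SVP. The place to look at the start is the gap between the two terminal carbons and the ether bond at C1: 3% into the stretch of the path in which the bonds change, the electronic energy at B3LYP-D3(BJ)/def2-SVP in the gas phase stands at 13.3 kcal/mol above the minimum at the reactant end of the path; C6-C4 is 2.70 Å long (bond order 0.04), O5-C1 is 1.48 Å long (0.86). The next question is where the top of the path stands, and the transition state lies at 41% of the stretch of the path in which the bonds change. On that position, the blind forecast that the transition state would be central does not hold: judged by how far the bond changes have come, the transition state is early. The height of this point comes out as a 24.1 kcal/mol barrier in electronic energy above the minimum at the reactant end of the path at B3LYP-D3(BJ)/def2-SVP in the gas phase. A single-point energy on the same geometries yields a 29.2 kcal/mol barrier in electronic energy above the minimum at the reactant end of the path at ωB97M-V/def2-TZVP//B3LYP-D3(BJ)/def2-SVP in the gas phase. Regarding the height, the blind forecast of 29.0 kcal/mol for the barrier in electronic energy above the minimum at the reactant end of the path at B3LYP-D3(BJ)/def2-SVP in the gas phase lies 4.9 kcal/mol over the calculated value. What remains is the timing of the two sigma bonds. In the calculation, O5-C1 is half changed at 44% of the stretch of the path in which the bonds change, and C6-C4 is half changed at 54% of that stretch. The blind forecast that O5-C1 would change before C6-C4 along the path has the numbers leaning in its favour: they put O5-C1 ahead, though not by enough on every measure for a firm call. Beyond the top, the same two distances are worth reading again on the product side: 75% into the stretch of the path in which the bonds change, the electronic energy at B3LYP-D3(BJ)/def2-SVP in the gas phase stands at 6.7 kcal/mol above the minimum at the reactant end of the path; C6-C4 is 1.82 Å long (bond order 0.78), O5-C1 is 2.12 Å long (0.14). As for the shape of the whole profile, the blind forecast that the path would run in one stage holds: the path runs in one stage.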